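`CC[C:2](=[O:6])/[CH:7]=[C:8](/C)[O:1][C:3](=O)SC`

An ethyl group and the carbonyl oxygen O6 sit on C2 of `CC[C:2](=[O:6])/[CH:7]=[C:8](/C)[O:1][C:3](=O)SC`, while a methyl group and the oxygen O1 sit on C8. Between them stands C7, which carries one hydrogen and is double-bonded to C8. The molecule is an open chain with a ketone at C2 and an enol oxygen at C8. O1 is bonded to C3, the central carbon of a thiocarbonate unit, and C3 also bears a doubly bonded oxygen and a methylsulfanyl group. The atoms O1, C8, C7, C2 and O6 form a chain with an oxygen at each end, and C3 is attached at the O1 end. In the reaction, C3 passes from one oxygen to the other: O6-C3 forms and O1-C3 breaks. Along the chain, O6-C2 drops to a single bond, C2-C7 rises to a double bond, C7-C8 drops to a single bond and C8-O1 rises to a double bond. In the product `CC/[C:2]([O:6][C:3](=O)SC)=[CH:7]/[C:8](C)=[O:1]`, C2 now bears O6 as an enol oxygen capped by the thiocarbonate unit, and C8 is the carbon of a new ketone with O1 as its carbonyl oxygen. A card (a summary in numbers, counted over reactions of one class) of this reaction's class rests on 34 reactions that we have computed ourselves; each is, as drawn, a 1,5-shift of an acyl group between the two oxygens of an enol ester of a 1,3-dicarbonyl compound; all of them start from an enol ester, carbonate, thiocarbonate or carbamate formed at the acetyl group of a 1,3-diketone or the formyl group of a 3-oxoaldehyde. All energies here are electronic, at ωB97M-V/def2-TZVP//B3LYP-D3(BJ)/def2-SVP in the gas phase, and a barrier is measured from the minimum at the reactant end of the path. From 13.8 kcal/mol to 17.5 kcal/mol run the middle eight tenths of the card's barriers; the median of all is 14.8 kcal/mol. With each member left out in turn, the median of the others misses its barrier by 1.5 kcal/mol on the mean and comes within two kcal/mol for 71% of them. The other members' median gives this reaction 14.8 kcal/mol. This reaction's calculated barrier is 19.1 kcal/mol. Against the card's middle eight tenths this barrier lies over the span's upper end. At 4.3 kcal/mol too low, the estimate's miss is larger than the card's mean error of 1.5 kcal/mol. At the saddle point, for O6-C3 the card's middle eight tenths run from 1.71 Å to 1.79 Å, the card's estimate is 1.76 Å, the calculated length 1.68 Å; for O1-C3 the card's middle eight tenths run from 1.70 Å to 1.80 Å, the card's estimate is 1.76 Å, the calculated length 1.66 Å.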